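In the step as drawn, a cyclopropyl ring stands on the nitrogen of the amine borane and a propyl chain on the nitrogen of the imine: `C1CC1[NH2+:4][BH3-:6].CCC[N:8]=[CH2:9]>>C1CC1[NH:4][BH2:6].CCC[NH:8][CH3:9]`. As drawn, from left to right, this step is a transfer of two hydrogens from an amine borane to an imine. On the left, N4 bears the cyclopropyl ring, B6, H4 and one other hydrogen, and it carries the formal positive charge; B6 bears N4, H6 and two other hydrogens, and it carries the formal negative charge. The imine has N8 joined to the end carbon of the propyl chain and, by a double bond, to C9, a methylene end with two hydrogens. On the right stand two neutral molecules. The product that holds boron has one hydrogen on N4 and two hydrogens on B6, and neither atom bears a formal charge. The other product is an amine: N8 bears the former H4, and C9 is a methyl group that includes H6. On the product side, H4-N8 and H6-C9 are new, H4-N4 and B6-H6 are gone, and C9-N8 drops to a single bond. One set of geometries, optimised at B3LYP-D3(BJ)/def2-SVP, serves both levels; electronic energies in the gas phase are used throughout; by reaction energy is meant the difference between the separate, relaxed molecules of the two sides. This step's reaction energy reads -30.7 kcal/mol at M06-2X/def2-TZVP and -29.7 kcal/mol at ωB97M-V/def2-TZVP; that is a shift of +1.0 kcal/mol. Among the 127 steps counted for this class, the median shift is +1.2 kcal/mol and eight of ten fall between +0.8 kcal/mol and +1.6 kcal/mol; this step, one of those counted, lies inside that span. Given a further step of the class, add 1.2 kcal/mol to its reaction energy at M06-2X/def2-TZVP to estimate the one at ωB97M-V/def2-TZVP, with a margin of 0.4 kcal/mol (how far that span reaches from its median); such a margin covers the move from one level to the other and says nothing of the error left at the second. Applied to this step, the rule turns -30.7 kcal/mol into -29.5 kcal/mol (plus 1.2 kcal/mol), against -29.7 kcal/mol at ωB97M-V/def2-TZVP, 0.2 kcal/mol away, inside the margin.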